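Read the groups on the reacting atoms straight off the drawing: `[H]/N=[CH:1]\C.[H]/N=[C:3](\C)[NH2:4]>>[H]/N=[C:1](C)/[C:3](C)=N/[H].[NH3:4]`. The bonds that change in this step: a carbon-carbon bond forms, a hydrogen-nitrogen bond forms, a carbon-hydrogen bond breaks and a carbon-nitrogen bond breaks; the members of its class, steps that start from two molecules, drawn from a public data set and recomputed here, share this pattern. For the class it counts which bonds change and which of them share an atom, nothing else in the molecules; no member has more than 10 non-hydrogen atoms.

What sits on those atoms in this case? One molecule is an imine. Its carbon C1 carries a methyl group and the hydrogen H1, and it has a double bond to a nitrogen bearing one hydrogen. The other molecule is an amidine. Its carbon C3 carries a methyl group and an amino group, whose nitrogen is N4, and it has a double bond to a nitrogen bearing one hydrogen.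

Which named atoms are involved in the changes? C1-H1 breaks and C3-N4 breaks. C3-C1 forms, a new bond between the two carbons of the two molecules. N4-H1 forms on the amino nitrogen, which bears two further hydrogens as drawn. Each of C1, C3, N4 and H1 stands in two of the four changing bonds, and at the saddle point these atoms form a ring of four atoms.

And what is new in the products? One product is a diimine with a carbon-carbon bond between C1 and C3, where each of these carbons now bears a methyl group, a double bond to nitrogen and the other carbon. The other product is ammonia, with the former H1 now on N4.

One level throughout, B3LYP-D3(BJ)/def2-SVP, geometries and harmonic frequencies included; 298.15 K, ideal gases at 1 atm each; in this class two molecules meet at the saddle point; each barrier is taken from the separated molecules. Three terms lead from the electronic barrier to the free energy of activation: zero-point energy, thermal enthalpy, and minus the temperature times the entropy, each as a change. +10.3 kcal/mol: that is the correction of this step, whose barrier is 69.5 kcal/mol in electronic energy and 79.8 kcal/mol in free energy. By itself the entropy term is +12.2 kcal/mol: two molecules that moved freely are one unit at the saddle point, and that motion is now vibration. Over 130 counted steps of the class: a median correction of +9.7 kcal/mol, +8.3 kcal/mol to +11.2 kcal/mol for four in five; this step's correction lies inside that range. For a further step of the class: its electronic barrier plus 9.7 kcal/mol, margin 1.5 kcal/mol: enough in at least four of five counted steps. Applied here the rule yields 79.2 kcal/mol, the calculation 79.8 kcal/mol; that leaves 0.6 kcal/mol, which is inside the margin.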